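I begin with what is drawn: `COC(=O)C[C:1](COC/[CH:2]=[CH:5]/[CH:7]=[CH2:8])=[CH2:9]>>COC(=O)C[C@@:1]12COC[C@@H:2]1[CH:5]=[CH:7][CH2:8][CH2:9]2`. C1 carries three things: a double bond to the methylene end C9, a methylene arm ending in the methyl ester group, and a methylene that leads through an ether oxygen and one further methylene to C2. C2 is the inner end of a chain of four carbons, C2, C5, C7 and C8, drawn with double bonds at C2-C5 and C7-C8. C8 is a methylene end. C5 and C7 carry hydrogen alone.

Now I compare the two sides. C8-C9 forms. C2-C1 forms. C7-C5 rises to a double bond. C8-C7 drops to a single bond, C5-C2 drops to a single bond, and C9-C1 drops to a single bond. The product has a five-membered ring containing the oxygen, fused to a six-membered carbon ring. The step drawn here, read from left to right, is an intramolecular Diels-Alder reaction. The saddle point in the calculation has a cis ring fusion.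

I have three questions. How high is that saddle point? From which minimum do I count it? Does the number hold when the same geometries go to other levels?

I fix the convention now: unless something else is named, an energy here is an electronic energy at ωB97M-V/def2-TZVP on geometries from B3LYP-D3(BJ)/def2-SVP in the gas phase, and a barrier is counted from the reactant at its lowest located minimum. On that footing, the calculation arrives at a barrier in electronic energy above the reactant at its lowest located minimum at ωB97M-V/def2-TZVP//B3LYP-D3(BJ)/def2-SVP in the gas phase that comes to 28.0 kcal/mol.

Next comes the starting point. One molecule carries all the reacting atoms, so I have no separated partners to count from. The path has its own minimum at the reactant end, and I treat that as a second starting point. Here I land on a barrier in electronic energy above the minimum at the reactant end of the path at ωB97M-V/def2-TZVP//B3LYP-D3(BJ)/def2-SVP in the gas phase that comes to 21.6 kcal/mol.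

I go back to the lowest minimum, keep the geometries and change the level. The barrier in electronic energy above the reactant at its lowest located minimum in the gas phase, always with the saddle point and the minima on both sides as optimised at B3LYP-D3(BJ)/def2-SVP, comes to 23.6 kcal/mol at B3LYP-D3(BJ)/def2-SVP, 23.0 kcal/mol at B3LYP-D3(BJ)/6-31G(d), 26.4 kcal/mol at M06-2X/6-311+G(d,p), 28.1 kcal/mol at ωB97X-D/6-311+G(d,p) and 28.0 kcal/mol at ωB97M-V/def2-TZVP.

I take these against the geometry's own level, one at a time. I stay with the same functional first, and going from B3LYP-D3(BJ)/def2-SVP to B3LYP-D3(BJ)/6-31G(d)//B3LYP-D3(BJ)/def2-SVP, in electronic energy in the gas phase, moves the barrier, counted from the reactant at its lowest located minimum, by 0.6 kcal/mol, which counts as about the same. Now I change functional and basis set together: going from B3LYP-D3(BJ)/def2-SVP to M06-2X/6-311+G(d,p)//B3LYP-D3(BJ)/def2-SVP, in electronic energy in the gas phase, raises the barrier, counted from the reactant at its lowest located minimum, by 2.8 kcal/mol. I make one final change of the pair: going from B3LYP-D3(BJ)/def2-SVP to ωB97X-D/6-311+G(d,p)//B3LYP-D3(BJ)/def2-SVP, in electronic energy in the gas phase, raises the barrier, counted from the reactant at its lowest located minimum, by 4.5 kcal/mol.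

That leaves the far end of the path. The step ends with a reaction energy of -44.2 kcal/mol in electronic energy between the minima at the two ends of the path at ωB97M-V/def2-TZVP//B3LYP-D3(BJ)/def2-SVP in the gas phase. The step also has a reaction energy of -40.6 kcal/mol in electronic energy between the minima at the two ends of the path at B3LYP-D3(BJ)/def2-SVP in the gas phase.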